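`CC[C:8]#[N+:9][N-:3]C.FC(F)(F)[C:7]#[CH:4]`

Let us start with the bonds. C8-C7 forms and N3-C4 forms, and with them a ring closes. On the board we have `CC[C:8]#[N+:9][N-:3]C` and `FC(F)(F)[C:7]#[CH:4]`, and the product is `CC[c:8]1[n:9][n:3](C)[cH:4][c:7]1C(F)(F)F`. In the first molecule C8 carries the ethyl group and N3 carries a methyl group, with N9 between them. In the alkyne C7 carries the trifluoromethyl group and C4 carries a hydrogen. The ring as drawn in the product has five members: C8, N9, N3, C4 and C7.

Now we want a barrier for this step, and here we have to be careful about what we are asking. How high does the saddle point lie? From which starting point do we count? Which number comes out when the same geometries are taken to another level of theory?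

Let us fix a convention before anything goes on the board: what follows is electronic energy at ωB97M-V/def2-TZVP on geometries from B3LYP-D3(BJ)/def2-SVP in the gas phase wherever nothing else is named, with each barrier counted from the separated molecules. With that settled, the calculation gives a 0.2 kcal/mol barrier in electronic energy above the separated molecules at ωB97M-V/def2-TZVP//B3LYP-D3(BJ)/def2-SVP in the gas phase.

Is there a second starting point for two molecules that meet before they react? For that one we write down a 5.1 kcal/mol barrier in electronic energy above the complex of the two partners at ωB97M-V/def2-TZVP//B3LYP-D3(BJ)/def2-SVP in the gas phase. How far apart do the two zeros lie at the level of the geometries themselves? There, counted from the complex of the two partners the barrier in electronic energy at B3LYP-D3(BJ)/def2-SVP in the gas phase is 6.9 kcal/mol higher than counted from the separated molecules. Keep basis-set superposition in mind: with a double-zeta basis, partners that sit close use each other's basis functions, so the complex and the saddle point both come out a few kcal/mol too low relative to the separated molecules.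

That leaves the level of theory, with the structures left untouched. Set side by side, with the saddle point and the minima on both sides kept as optimised at B3LYP-D3(BJ)/def2-SVP, the barrier in electronic energy above the separated molecules in the gas phase comes to -3.1 kcal/mol at B3LYP-D3(BJ)/def2-SVP, -4.0 kcal/mol at B3LYP-D3(BJ)/6-31G(d), 0.5 kcal/mol at ωB97X-D/6-311+G(d,p) and 0.2 kcal/mol at ωB97M-V/def2-TZVP. Against the geometry's own level we can take the shifts one at a time. For the other double-zeta basis, going from B3LYP-D3(BJ)/def2-SVP to B3LYP-D3(BJ)/6-31G(d)//B3LYP-D3(BJ)/def2-SVP, in electronic energy in the gas phase, moves the barrier, counted from the separated molecules, by 0.9 kcal/mol, which counts as about the same. For the next functional on our board, going from B3LYP-D3(BJ)/def2-SVP to ωB97X-D/6-311+G(d,p)//B3LYP-D3(BJ)/def2-SVP, in electronic energy in the gas phase, raises the barrier, counted from the separated molecules, by 3.7 kcal/mol.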